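`Fc1ccc([C:7]#[N+:6][O-:1])cc1.FC(F)(F)[C:8]#[CH:2]>>Fc1ccc(-[c:7]2[n:6][o:1][c:8](C(F)(F)F)[cH:2]2)cc1`

`Fc1ccc([C:7]#[N+:6][O-:1])cc1.CCO[C:8]#[CH:2]>>CCO[c:8]1[o:1][n:6][c:7](-c2ccc(F)cc2)[cH:2]1`

As drawn, from left to right, either reaction is a 1,3-dipolar cycloaddition of a nitrile oxide to an alkyne.

One change separates the two drawings: in the trifluoromethyl member C8 of the alkyne carries a trifluoromethyl group, and in the ethoxy member it carries an ethoxy group, bonded to C8 through the ethoxy oxygen. The nitrile oxide is the same molecule in both members: a para-fluorophenyl ring on C7, C7 triple-bonded to N6, which bears the formal positive charge, and N6 bonded to O1, which bears the formal negative charge. Each alkyne is terminal: C2 carries the hydrogen, C8 carries the group, and C2-C8 is the triple bond.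

Both members have the same two new bonds as drawn. C7-C2 forms between the nitrile oxide carbon and the alkyne carbon that bears hydrogen. O1-C8 forms between the nitrile oxide oxygen and the alkyne carbon that bears the group. No bond breaks as drawn. C7-N6 and C2-C8, triple bonds in the reactants, are drawn as ring bonds in the product. The changed group sits directly on a reacting atom: C8 is one end of the new O1-C8 bond.

Each product is an isoxazole, a ring of five atoms running O1, N6, C7, C2, C8, with the fluorophenyl ring on C7 and hydrogen on C2. C8 keeps its group.

Two barriers that lie 1.0 kcal/mol or less apart count as too close to call; each structure is the one optimised in the gas phase, with the solvent model added by a single-point calculation; all barriers here are electronic energies from one level, B3LYP-D3(BJ)/def2-SVP; for either member a barrier is the height above the separated molecules.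

In the gas phase the barrier is 9.0 kcal/mol for the trifluoromethyl member and 7.5 kcal/mol for the ethoxy member; the gap is 1.5 kcal/mol, and the lower barrier is the ethoxy member's.

The barriers in a conductor-like polarizable continuum model of acetonitrile are 9.6 kcal/mol for the trifluoromethyl member and 10.4 kcal/mol for the ethoxy member; at 0.8 kcal/mol apart the two are too close to call.

With the change of medium the trifluoromethyl member's barrier moves by +0.6 kcal/mol and the ethoxy member's by +2.9 kcal/mol: the gap (the ethoxy member's barrier less the trifluoromethyl member's) goes from -1.5 kcal/mol to +0.8 kcal/mol and so moves by 2.3 kcal/mol.

Taking the counted pairs of the class together, 182 pairs of 139 reactions, the same change of medium moves a barrier by 2.0 kcal/mol in the median and a pair's gap by 0.3 kcal/mol, sizes without sign; eight of ten gaps move by 0.9 kcal/mol or less; among the 99 pairs with a called gap in the gas phase the order is the same in the conductor-like model of acetonitrile for 86, the other way round for none and too close to call for 13; this pair is one of those counted.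

Where a further pair of the class comes in, carry the gap over from the gas phase to the conductor-like model of acetonitrile unchanged and allow 0.9 kcal/mol, which covers eight cases of ten; a single barrier is another matter: its median move, 2.0 kcal/mol, is at least twice the gap's, 0.3 kcal/mol; the 0.9 kcal/mol comes from the spread of the gaps' moves and says nothing of the error of the continuum model.

This pair's gap moves by 2.3 kcal/mol, beyond the allowance of 0.9 kcal/mol; the ethoxy member has the lower barrier in the gas phase; in the conductor-like model of acetonitrile the two are too close to call.

How often such an estimate holds was counted on some computed cases of the class; for further cases it may hold less often.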